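The diazo compound `COC(=O)[C:2](C)=[N+:6]=[N-:4]` has two groups on its carbon C2, a methyl group and an ester group. C2 is double-bonded to N6, which carries the formal positive charge, and the terminal N4 carries the formal negative charge. The alkyne `FC[C:1]#[CH:5]` has a fluoromethyl group on C1, and its other triple-bond carbon, C5, bears a hydrogen.

Which atom meets which? C2 and N4 must each find a partner among C1 and C5, and there are two ways to pair them. In the path named substituted carbon at nitrogen, `COC(=O)[C:2](C)=[N+:6]=[N-:4].FC[C:1]#[CH:5]>>COC(=O)[C@:2]1(C)[N:6]=[N:4][C:1](CF)=[CH:5]1`, C2-C5 forms and N4-C1 forms. In the path named substituted carbon at carbon, `COC(=O)[C:2](C)=[N+:6]=[N-:4].FC[C:1]#[CH:5]>>COC(=O)[C@@:2]1(C)[N:6]=[N:4][CH:5]=[C:1]1CF`, C2-C1 forms and N4-C5 forms. Either way two bonds form and a five-membered ring closes, with C2 as a ring carbon that keeps its methyl and ester groups. On both paths C2-N6 drops to a single bond, and the triple bond between C1 and C5 ends as a ring double bond.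

What would one expect from the structures alone? The forecaster reasoned that the diazo carbon would be the more nucleophilic and polarizable end of the dipole. It reasoned that C5 would carry the largest frontier coefficient of the alkyne. The forecaster argued that matching large end with large end would pair C2 with C5 and N4 with C1. It judged that the fluoromethyl group would soften this polarization without reversing it. The forecaster thought that bringing C1 and its fluoromethyl group against the already substituted C2 would be worse than bringing bare C5, and that slim N4 would accept C1 easily. The forecaster expected that the substituted carbon at nitrogen path would have the lower barrier by a moderate but clear margin.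

For the energies, the setting, unless another is named: electronic energy, ωB97M-V/def2-TZVP//B3LYP-D3(BJ)/def2-SVP, the gas phase, with a barrier measured from the separated molecules. The blind forecast that the substituted carbon at nitrogen path would have the lower barrier holds: the barrier in electronic energy above the separated molecules at ωB97M-V/def2-TZVP//B3LYP-D3(BJ)/def2-SVP in the gas phase on the substituted carbon at carbon path, 16.1 kcal/mol, is higher than that on the substituted carbon at nitrogen path, 14.3 kcal/mol. On the size of the gap, the blind forecast of 2.5 kcal/mol for the gap by which the substituted carbon at nitrogen path would lie below the other, both barriers taken in electronic energy above the separated molecules at ωB97M-V/def2-TZVP//B3LYP-D3(BJ)/def2-SVP in the gas phase, came out 0.7 kcal/mol too large, which counts as a hit.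

The two barriers can now be set side by side. In the calculation, the barrier in electronic energy above the separated molecules at ωB97M-V/def2-TZVP//B3LYP-D3(BJ)/def2-SVP in the gas phase of the substituted carbon at nitrogen path lies 1.8 kcal/mol below that of the substituted carbon at carbon path. The substituted carbon at nitrogen path is favoured over the substituted carbon at carbon path, of the paths computed.

What do the two saddle points look like? At each, the reacting atoms form a ring of five atoms, and the carbonyl group on C2 is s-trans. The optimised structures have C2-C5 at 2.18 Å and N4-C1 at 2.31 Å at the transition state of the substituted carbon at nitrogen path and C2-C1 at 2.30 Å and N4-C5 at 2.17 Å at the transition state of the substituted carbon at carbon path.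

The bond orders are of Wiberg's kind, in the IAO basis, at B3LYP-D3(BJ)/def2-SVP. With that settled, how far have the new bonds come? C2-C5 has covered 32% of the way to its product bond order at the transition state of the substituted carbon at nitrogen path, and N4-C1 has covered 23% of the way to its product bond order. On the other path, C2-C1 has covered 28% of the way to its product bond order at the transition state of the substituted carbon at carbon path, and N4-C5 has covered 29% of the way to its product bond order. N4-C5 and C2-C1 are about equally far along at the transition state of the substituted carbon at carbon path. The transition state is early in both paths.

What of the two products? The reaction energy in electronic energy between the separate, relaxed molecules of the two sides at ωB97M-V/def2-TZVP//B3LYP-D3(BJ)/def2-SVP in the gas phase on the substituted carbon at carbon path, -50.8 kcal/mol, and that on the substituted carbon at nitrogen path, -51.2 kcal/mol, are about the same.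

A second pair of barriers stands beside the first: a 10.9 kcal/mol barrier in electronic energy above the separated molecules at B3LYP-D3(BJ)/def2-SVP in the gas phase on the substituted carbon at nitrogen path and an 11.9 kcal/mol barrier in electronic energy above the separated molecules at B3LYP-D3(BJ)/def2-SVP in the gas phase on the substituted carbon at carbon path.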